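`CC(=O)c1ccc([C:4]#[N+:3][C-:7](C)[CH:1]=[CH2:5])cc1`

Take the reactant as drawn. C4 carries a benzene ring, and that ring bears an acetyl group para to C4. C4 is joined by a triple bond to N3, which carries the formal positive charge. The next atom along the chain, C7, carries the formal negative charge and holds two groups: a methyl group and a vinyl group. The inner carbon of that vinyl group is C1, and its terminal methylene carbon is C5. The chain C4, N3, C7, C1, C5 therefore has the aryl-bearing carbon at one terminus and a methylene carbon at the other. The acetyl group stands outside this chain, on the far side of the benzene ring.

The reaction as drawn is `CC(=O)c1ccc([C:4]#[N+:3][C-:7](C)[CH:1]=[CH2:5])cc1>>CC(=O)c1ccc([C:4]2=[N:3][C:7](C)=[CH:1][CH2:5]2)cc1`. The step drawn here, read from left to right, is a 1,5-electrocyclisation of a C-vinyl nitrile ylide.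

The product as drawn holds a five-membered ring. Its atoms run C4, N3, C7, C1, C5 and back to C4. The aryl group stays on C4, the methyl group stays on C7, and C5 remains a methylene carbon, now bonded to C4 and C1. One bond forms in the drawing: C4-C5 closes the ring. C7-C1 rises to a double bond, and C1-C5 drops to a single bond. C4-N3 is drawn as a double bond in the product, against a triple bond in the reactant. Neither formal charge remains in the product as drawn. The acetyl group is drawn alike on both sides.

What the drawing leaves open is the course of the path between these structures. Here the level is B3LYP-D3(BJ)/def2-SVP in the gas phase, energies are told in electronic energy and a barrier is measured from the minimum at the reactant end of the path, save where something else is named. Charges are IAO charges and bond orders are Wiberg bond orders in the IAO basis. The path has a single stage.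

The bond to watch is C4-C5. 26% into the stretch of the path in which the bonds change, the electronic energy at B3LYP-D3(BJ)/def2-SVP in the gas phase stands at 9.9 kcal/mol above the minimum at the reactant end of the path; C4-C5 is 2.53 Å long (bond order 0.25).

Where does the transition state lie? The transition state lies at 32% of the stretch of the path in which the bonds change.

How far has C4-C5 come at that transition state? At the transition state the forming bond stands at 24% of its change in bond order; under 40% counts as early and over 60% as late, so it is early; the per cent of the stretch measures something else, the place on the way.

How high is the barrier on this path? The calculation gives a barrier of 10.2 kcal/mol at B3LYP-D3(BJ)/def2-SVP in the gas phase, in electronic energy, above the minimum at the reactant end of the path. Beside it stands a barrier of 7.9 kcal/mol at ωB97M-V/def2-TZVP//B3LYP-D3(BJ)/def2-SVP in the gas phase, in electronic energy, above the minimum at the reactant end of the path.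

Where along the stretch does C4-C5 reach the midpoint of its change? C4-C5 has made half of its change by 51% of the stretch of the path in which the bonds change.

The atoms to look at next are again C4 and C5. 49% into the stretch of the path in which the bonds change, the electronic energy at B3LYP-D3(BJ)/def2-SVP in the gas phase stands at 7.0 kcal/mol above the minimum at the reactant end of the path; C4-C5 is 2.24 Å long (bond order 0.53).

The path goes on beyond the point at 49% of that stretch: the energy there is still 53.0 kcal/mol above the minimum at the product end of the path. The step comes with a reaction energy of -46.0 kcal/mol at B3LYP-D3(BJ)/def2-SVP in the gas phase, in electronic energy, between the minima at the two ends of the path. With the geometries unchanged, a better level, ωB97M-V/def2-TZVP, gives this step a reaction energy of -54.4 kcal/mol.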